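`[CH:8]#[N+:1][NH-:9].CC(=O)OC[C:6]1=[CH:5]CCCC1>>CC(=O)OC[C@@:6]12CCCC[C@@H:5]1[NH:9][N:1]=[CH:8]2`

`[CH:8]#[N+:1][NH-:9].CCC[C:6]1=[CH:5]CCCC1>>CCC[C@:6]12CCCC[C@H:5]1[NH:9][N:1]=[CH:8]2`

As drawn, from left to right, either reaction is a 1,3-dipolar cycloaddition of a nitrile imine to an alkene.

Both the acetoxymethyl member and the propyl member start from the same small partner, the nitrile imine, a chain of three heavy atoms: C8, carrying one hydrogen, is triple-bonded to N1, which bears a formal positive charge, and N1 is singly bonded to N9, which carries one hydrogen and a formal negative charge. The other partner in both is a cyclohexene, a six-membered carbon ring with one double bond, C6-C5. C5 carries a hydrogen, and C6 carries the side group. In both members two new bonds form: C8-C6 and N9-C5. No bond breaks outright. C6-C5 drops to a single bond, and C8-N1 drops to a double bond. The one change between the members is the side group on C6, an atom that gains a bond: the acetoxymethyl member has a methylene linked through oxygen to an acetyl group, the propyl member a plain three-carbon chain. Each product is a bicycle: a new five-membered ring of C6, C8, N1, N9 and C5, fused along C6-C5 to the old six-membered ring. N9 keeps its hydrogen, and C6 ends up bonded to four carbons.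

All barriers here are electronic energies in the gas phase; one set of geometries, from B3LYP-D3(BJ)/def2-SVP, serves both levels; either member's barrier starts from the separated molecules; at 1.0 kcal/mol or less a gap counts as too close to call.

At B3LYP/def2-SVP, the acetoxymethyl member has a barrier of 13.8 kcal/mol and the propyl member one of 15.9 kcal/mol: the two lie 2.1 kcal/mol apart, and the acetoxymethyl member has the lower barrier.

The acetoxymethyl member comes to a barrier of 5.9 kcal/mol at B3LYP-D3(BJ)/def2-SVP, the propyl member to one of 7.8 kcal/mol: the acetoxymethyl member has the lower barrier, by 1.9 kcal/mol.

From B3LYP/def2-SVP to B3LYP-D3(BJ)/def2-SVP the acetoxymethyl member's barrier moves by -7.9 kcal/mol and the propyl member's by -8.1 kcal/mol; with its sign, as the propyl member's barrier less the acetoxymethyl member's, the gap reads +2.1 kcal/mol and then +1.9 kcal/mol: a move of 0.2 kcal/mol.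

Over 51 counted pairs, made of 66 reactions of this class, the same change of level moves a barrier by 7.3 kcal/mol in the median and a pair's gap by 0.4 kcal/mol, sizes without sign; eight of ten gaps move by 0.9 kcal/mol or less; taken over the 36 pairs whose gap is called at B3LYP/def2-SVP: the same order at B3LYP-D3(BJ)/def2-SVP in 31, the other order in none, too close to call in 5; this pair is one of those counted.

Where a further pair of the class comes in, the gap at B3LYP-D3(BJ)/def2-SVP is estimated as the gap at B3LYP/def2-SVP, plus or minus 0.9 kcal/mol in eight cases of ten; the barriers themselves move at least twice as far: 7.3 kcal/mol in the median against 0.4 kcal/mol; how true either level is lies outside these numbers.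

Worked on this pair: a move of 0.2 kcal/mol, within the allowance of 0.9 kcal/mol; and the order stands: the lower barrier is the acetoxymethyl member's at B3LYP/def2-SVP and at B3LYP-D3(BJ)/def2-SVP.

How often such an estimate holds was counted on some computed cases of the class; for further cases it may hold less often.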